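`Clc1cccc([C@H:4]2[CH:3]=[CH:2][CH:1]=[CH:7]2)c1`

Question: how high is the barrier for the shift of H4 from C4 to C7 in `Clc1cccc([C@H:4]2[CH:3]=[CH:2][CH:1]=[CH:7]2)c1`, and what does that figure depend on?

As drawn, C4 is the one saturated carbon of a five-membered ring; it carries H4 and the chlorophenyl group, with the chlorine meta to the point of attachment. Its ring neighbours are C3 and C7, each the end of a double bond. In the step H4-C4 breaks and H4-C7 forms. C4-C3 and C2-C1 rise to double bonds, while C3-C2 and C1-C7 drop to single bonds, giving `Clc1cccc(C2=CC=CC2)c1`, where the aryl group stands on a double-bonded carbon.

The forecaster reasoned that the aryl ring could then conjugate with the diene, so that the product should be the more stable side. It thought the ring would keep H4 close to C7, and that the aryl group should ease the climb somewhat.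

For the energies a convention is needed: unless something else is named, an energy here is an electronic energy at ωB97M-V/def2-TZVP on geometries from B3LYP-D3(BJ)/def2-SVP in the gas phase, and a barrier is counted from the reactant at its lowest located minimum. The saddle point stands for a barrier of 24.3 kcal/mol in electronic energy above the reactant at its lowest located minimum at ωB97M-V/def2-TZVP//B3LYP-D3(BJ)/def2-SVP in the gas phase. On this height, the blind forecast of 25.0 kcal/mol for the barrier in electronic energy above the reactant at its lowest located minimum at ωB97M-V/def2-TZVP//B3LYP-D3(BJ)/def2-SVP in the gas phase was 0.7 kcal/mol too high, which counts as a hit. The blind forecast of -3.0 kcal/mol for the reaction energy in electronic energy between the separate, relaxed molecules of the two sides at ωB97M-V/def2-TZVP//B3LYP-D3(BJ)/def2-SVP in the gas phase was 1.9 kcal/mol too high, which counts as a hit.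

Now the kind of energy. With the vibrational ground state included, going from electronic energy to electronic energy with zero-point energy at B3LYP-D3(BJ)/def2-SVP in the gas phase lowers the barrier, counted from the reactant at its lowest located minimum, by 2.3 kcal/mol. One kind further on, going from electronic energy to enthalpy at B3LYP-D3(BJ)/def2-SVP in the gas phase lowers the barrier, counted from the reactant at its lowest located minimum, by 2.4 kcal/mol. The harmonic treatment leads to a barrier of 22.3 kcal/mol in free energy (harmonic, 1 atm) above the reactant at its lowest located minimum at ωB97M-V/def2-TZVP//B3LYP-D3(BJ)/def2-SVP in the gas phase. In the treatment of low modes after Grimme, the entropy of each vibration lies between that of a harmonic oscillator and that of a free rotor, closer to the rotor the softer the vibration, while zero-point energy and enthalpy stay harmonic. It yields a barrier of 22.2 kcal/mol in free energy (low modes after Grimme, 1 atm) above the reactant at its lowest located minimum at ωB97M-V/def2-TZVP//B3LYP-D3(BJ)/def2-SVP in the gas phase. With the other standard state the calculation has a barrier of 22.2 kcal/mol in free energy (low modes after Grimme, 1 M) above the reactant at its lowest located minimum at ωB97M-V/def2-TZVP//B3LYP-D3(BJ)/def2-SVP in the gas phase.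

Next the level of theory, on unchanged geometries: the barrier in electronic energy above the reactant at its lowest located minimum in the gas phase, always with the saddle point and the minima on both sides as optimised at B3LYP-D3(BJ)/def2-SVP, comes to 23.2 kcal/mol at B3LYP-D3(BJ)/def2-SVP, 26.0 kcal/mol at B3LYP-D3(BJ)/6-31G(d), 24.3 kcal/mol at M06-2X/6-31G(d), 22.6 kcal/mol at M06-2X/def2-TZVP and 24.3 kcal/mol at ωB97M-V/def2-TZVP. Against the level of the geometry, going from B3LYP-D3(BJ)/def2-SVP to B3LYP-D3(BJ)/6-31G(d)//B3LYP-D3(BJ)/def2-SVP, in electronic energy in the gas phase, raises the barrier, counted from the reactant at its lowest located minimum, by 2.8 kcal/mol. With the other functional, going from B3LYP-D3(BJ)/def2-SVP to M06-2X/6-31G(d)//B3LYP-D3(BJ)/def2-SVP, in electronic energy in the gas phase, raises the barrier, counted from the reactant at its lowest located minimum, by 1.1 kcal/mol. Finally, going from B3LYP-D3(BJ)/def2-SVP to M06-2X/def2-TZVP//B3LYP-D3(BJ)/def2-SVP, in electronic energy in the gas phase, moves the barrier, counted from the reactant at its lowest located minimum, by 0.6 kcal/mol, which counts as about the same.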